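`C/[N+:1]([CH2-:4])=[CH:5]/C#N.C[C:8]#[CH:3]>>C[N:1]1[CH2:4][C:8](C)=[CH:3][C@@H:5]1C#N`

`C/[N+:1]([CH2-:4])=[CH:5]/C#N.CC(C)(C)[C:8]#[CH:3]>>CC(C)(C)[C:8]1=[CH:3][C@H:5](C#N)[N:1](C)[CH2:4]1`

One class holds both reactions shown: taken from left to right as drawn, either one is a 1,3-dipolar cycloaddition of an azomethine ylide to an alkyne.

One group separates the two structures: the methyl member has a methyl group on C8 where the tert-butyl member has a tert-butyl group. On the left-hand side of each reaction stand two separate molecules. One is the same in both members: a chain through N1, which bears a methyl group and a positive formal charge, with a methylene end at C4 that bears a negative formal charge, and a double bond from N1 to C5, which carries the cyano group. The other is a terminal alkyne. On the right-hand side of each reaction stands one neutral molecule with a five-membered ring of N1, C4, C8, C3 and C5. The right-hand side has two bonds that the left-hand side lacks: C5-C3 and C4-C8. No pair of atoms bonded on the left-hand side is apart on the right-hand side. C3-C8 is a triple bond on the left-hand side and a double bond in the ring, and the double bond from N1 to C5 stands as a single bond there. The changed group sits directly on C8, an atom whose bonds change, on both sides: on the left-hand side at the alkyne carbon that bears no hydrogen, on the right-hand side at a ring carbon bonded to C4 and doubly bonded to C3.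

What is compared throughout is the electronic reaction energy in the gas phase; at neither level is a structure relaxed again: reactants and products stand as optimised at B3LYP-D3(BJ)/def2-SVP; either member's reaction energy is a difference between the separate, relaxed molecules of the two sides: right-hand side less left-hand side; lower means more negative or less positive, and a lower member is named only where the two differ by more than 1.0 kcal/mol. At B3LYP/def2-SVP the reaction energy of the methyl member is -66.0 kcal/mol and that of the tert-butyl member -64.5 kcal/mol; the difference comes to 1.5 kcal/mol, and the lower value belongs to the methyl member. The methyl member's reaction energy at B3LYP-D3(BJ)/def2-SVP amounts to -72.2 kcal/mol, the tert-butyl member's to -72.8 kcal/mol: a difference of 0.6 kcal/mol, too close to call. The tert-butyl member's reaction energy less the methyl member's equals the energy of an exchange on paper, in which the tert-butyl member's reaction runs forwards and the methyl member's backwards. As the level changes, the methyl member's reaction energy shifts by -6.2 kcal/mol, the tert-butyl member's by -8.3 kcal/mol; the difference reads +1.5 kcal/mol at B3LYP/def2-SVP and -0.6 kcal/mol at B3LYP-D3(BJ)/def2-SVP and so changes by 2.1 kcal/mol. From 374 reactions of this class 545 pairs were formed and counted: 0.6 kcal/mol is the median size of a difference's change, 7.2 kcal/mol that of a reaction energy's shift; in eight pairs out of ten the change is 1.1 kcal/mol or less; ranking is possible at B3LYP/def2-SVP for 483 pairs: at B3LYP-D3(BJ)/def2-SVP the ranking comes out the same in 462, opposite in none, too close to call in 21; this pair is part of that count. Given a further pair from this class, the difference at B3LYP/def2-SVP is kept as the estimate at B3LYP-D3(BJ)/def2-SVP, with 1.1 kcal/mol either way covering eight cases out of ten; in 462 of the 483 ranked pairs the lower member stays the same; for a single reaction energy the median shift is 7.2 kcal/mol, two times the difference's 0.6 kcal/mol or more; what is measured is the change of level, not the error of either level. Carried over unchanged, this pair's difference would be off by 2.1 kcal/mol, outside the 1.1 kcal/mol allowed; the ranking that can be given at B3LYP/def2-SVP, with the methyl member lower, is too close to call at B3LYP-D3(BJ)/def2-SVP.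

How often such an estimate holds was counted on some computed cases of the class; for further cases it may hold less often.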